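Take the reaction as drawn and read the groups at its reacting atoms: `Br[C:4]([CH:2]=[CH2:9])=[CH2:8].C[C:1]#[C:5]C#N>>C[C:1]1=[C:5](C#N)[CH2:8][C:4](Br)=[CH:2][CH2:9]1`. What sits on the four-carbon partner? `[CH2:9]=[CH:2][C:4](=[CH2:8])Br` is a diene with two methylene ends, C8 and C9, each bearing two hydrogens. Bromine sits on C4, next to C8, and C2, next to C9, carries one hydrogen. And the other molecule? `C[C:1]#[C:5]C#N` is an alkyne whose C1 bears a methyl group and whose C5 bears a cyano group.

As drawn, from left to right, this step is a Diels-Alder reaction with an alkyne as the dienophile.

Which bonds change, then? C9-C1 forms, and C8-C5 forms as the second new bond. C2-C4 rises to a double bond. C9-C2 drops to a single bond, as does C4-C8. C1-C5, a triple bond in the alkyne, is a double bond in the product. What is new in `C[C:1]1=[C:5](C#N)[CH2:8][C:4](Br)=[CH:2][CH2:9]1`? It has a six-membered ring, in which C8 and C9 are methylene carbons, each now between two ring carbons.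

Electronic energies in the gas phase, barriers from the separated molecules; both levels on geometries from B3LYP-D3(BJ)/def2-SVP. -0.1 kcal/mol: by so much this step's barrier moves from M06-2X/def2-TZVP, 23.4 kcal/mol, to ωB97M-V/def2-TZVP, 23.3 kcal/mol. The median move among 377 steps of its class computed alike is +0.2 kcal/mol; eight of ten moves range from -0.3 kcal/mol to +0.7 kcal/mol: this step lies inside that span. At +0.2 kcal/mol the class's median move adds little, so the allowance matters most; for a next step computed alike, put the ωB97M-V/def2-TZVP barrier at the M06-2X/def2-TZVP barrier plus the class's median, allowance 0.5 kcal/mol: in the class itself that held for eight of ten or more of the steps. With no median added, this step's two barriers, 23.4 kcal/mol and 23.3 kcal/mol, are 0.1 kcal/mol apart; counting the median in, the sum is 23.6 kcal/mol, the distance 0.3 kcal/mol: within the allowance; for this one step adding the median widens the miss. The 377 steps counted do not include this step.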